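Two bonds have to form and two have to break in `[BH3-:6][NH3+:7].C/[N:9]=[CH:5]/C1OCCO1>>[BH2:6][NH2:7].C[NH:9][CH2:5]C1OCCO1`: H7-N9 and H6-C5 form, H7-N7 and B6-H6 break. The partner `[BH3-:6][NH3+:7]` holds boron and nitrogen joined by a single bond, and it is drawn with a formal negative charge on B6 and a formal positive charge on N7. Each of these two atoms bears three hydrogens; H6 is one of those on B6, and H7 is one of those on N7. The imine `C/[N:9]=[CH:5]/C1OCCO1` has a single double bond, the one between C5 and N9. Its N9 carries a methyl group. Its C5 carries one hydrogen and a five-membered ring with two oxygen atoms, attached through the ring carbon that stands between those oxygens. H6 leaves B6 for C5, and H7 leaves N7 for N9. The two hydrogens start on neighbouring atoms, B6 and N7, and they end on neighbouring atoms, C5 and N9, the two ends of the double bond. C5-N9 drops to a single bond. On the right of the arrow C5 bears two hydrogens, and N9 bears the former H7 beside its methyl group and C5. The product `CNCC1OCCO1` is a secondary amine with its ring unchanged. The other product, `BN`, keeps boron and nitrogen joined, each with two hydrogens, and it is drawn with no formal charge. The boron partner gives up two atoms and the imine takes up the same two. The reaction as drawn is one step, with all four of these bonds in it. Six named atoms take part, and the oxygen atoms and the methyl carbon carry no label.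

No structure was relaxed in a solvent: each number there rests on single points at the gas-phase geometries and is set against the gas phase; energies are electronic, at B3LYP-D3(BJ)/def2-SVP, the barrier counted from the complex of the two partners; 0.5 kcal/mol or less counts as about the same. For this step the calculation gives a barrier of 15.6 kcal/mol in the gas phase. H6 and H7 are the atoms that change partners at this saddle point. The conductor-like model raises the barrier by 4.8 kcal/mol in acetonitrile and raises it by 2.7 kcal/mol in toluene. SMD raises the barrier by 5.9 kcal/mol in acetonitrile and raises it by 3.0 kcal/mol in toluene. For acetonitrile SMD leaves the barrier 1.1 kcal/mol above the conductor-like model's, the larger of the two gaps between the models. The charges are IAO charges. B6 is the boron atom, N7 the nitrogen atom bonded to it, N9 the imine nitrogen, C5 the imine carbon, and H6 and H7 the two hydrogens that travel; at these atoms H7-N9 and H6-C5 form, H7-N7 and B6-H6 break, and C5-N9 drops to a single bond. Signs aside, the named atoms bear about as much charge at the transition state as at the reactant end of the path. Of every 100 steps computed alike whose named atoms bear about as much charge, signs aside, at the transition state, acetonitrile in the conductor-like model lowers the barrier in 51, leaves it about the same in 33 and raises it in 16: this step is one of the 16 with the higher barrier; in SMD acetonitrile raises this step's barrier.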